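Both paths start from the same pair of molecules and both join them into a ring. One molecule is `CC(=O)[N-:9]/[N+:3](C)=[N:6]/C`, a chain of three nitrogens: N9 bears the acetyl group and a formal negative charge, N3 bears a methyl group and a formal positive charge, and N6 bears a methyl group and is joined to N3 by a double bond. The other is the alkyne `FC[C:5]#[CH:8]`, in which C5 bears the fluoromethyl group and C8 bears a hydrogen. The two ends of the nitrogen chain, N6 and N9, are the atoms that meet the alkyne. On each path two bonds form, one from N6 and one from N9, each to a carbon of the alkyne, and a ring of five atoms closes, made of the three nitrogens and the two alkyne carbons. The N6-N3 bond drops to a single bond, and the carbon-carbon triple bond ends as a double bond in the ring. The formal charges of the chain are gone in the product, and both products carry the acetyl group on N9 and the methyl groups on N3 and N6.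

The fork lies in which carbon goes to which nitrogen. Path 2 is drawn as `CC(=O)[N-:9]/[N+:3](C)=[N:6]/C.FC[C:5]#[CH:8]>>CC(=O)[N:9]1[N:3](C)[N:6](C)[C:5](CF)=[CH:8]1`: N6-C5 and N9-C8 form, and the product is `CC(=O)[N:9]1[CH:8]=[C:5](CF)[N:6](C)[N:3]1C`, with the fluoromethyl group on the ring carbon joined to N6. Its ring runs N9, N3, N6, C5, C8 and back to N9. Path 1 is drawn as `CC(=O)[N-:9]/[N+:3](C)=[N:6]/C.FC[C:5]#[CH:8]>>CC(=O)[N:9]1[N:3](C)[N:6](C)[CH:8]=[C:5]1CF`: N6-C8 and N9-C5 form, and the product is `CC(=O)[N:9]1[C:5](CF)=[CH:8][N:6](C)[N:3]1C`, with the fluoromethyl group on the ring carbon joined to N9, the nitrogen that bears the acetyl group. Its ring runs N9, N3, N6, C8, C5 and back to N9.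

Three things are open. How far apart do the atoms of each new bond stand at the transition state, and which of the two bonds is the shorter there? How high is each barrier? And where do the two transition states differ, once both are in hand?

At each transition state the reacting atoms form a ring of five atoms. For the analysis of these structures, the bond orders are of Wiberg's kind, in the IAO basis and the charges are IAO charges, at B3LYP-D3(BJ)/def2-SVP. Where on the way to the ring do these structures stand? The transition state is early in both paths.

Take path 2, where the pairs are N6 with C5 and N9 with C8. N9-C8 at the transition state of path 2, 2.12 Å, is shorter than N6-C5, 2.21 Å. Path 1 has the other pairing, N6 with C8 and N9 with C5. N9-C5 at the transition state of path 1, 2.26 Å, is longer than N6-C8, 2.10 Å.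

With the geometries of both saddle points in hand, the next question is how high they stand. Energies are given in electronic energy at ωB97M-V/def2-TZVP//B3LYP-D3(BJ)/def2-SVP in the gas phase, unless something else is named, and a barrier is counted from the separated molecules. From path 1 to path 2 the barrier in electronic energy above the separated molecules at ωB97M-V/def2-TZVP//B3LYP-D3(BJ)/def2-SVP in the gas phase goes up by 2.8 kcal/mol, from 7.7 kcal/mol to 10.5 kcal/mol. On these numbers, path 1 is favoured over path 2, of the paths computed.

Where do the two transition states differ? Start with the ends of the reaction: do the two products differ in energy? The reaction energy in electronic energy between the separate, relaxed molecules of the two sides at ωB97M-V/def2-TZVP//B3LYP-D3(BJ)/def2-SVP in the gas phase on path 1, -67.3 kcal/mol, and that on path 2, -67.2 kcal/mol, are about the same. Next come the nitrogens at the ends of the chain. On these two atoms, the two paths are about the same in the charge on N6 and the charge on N9, all at the transition state. The alkyne carbons are the atoms that change partner from one path to the other. Each keeps its own substituent on both paths, the fluoromethyl group on C5 and the hydrogen on C8. Path 2 has C5 with a charge of -0.06 e at the transition state of path 2 and C8 with a charge of -0.19 e. Path 1 has C5 with a charge of -0.02 e at the transition state of path 1 and C8 with a charge of -0.21 e.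

And with the energies from the geometry optimisation itself? The barrier in electronic energy above the separated molecules at B3LYP-D3(BJ)/def2-SVP in the gas phase on path 2, 5.0 kcal/mol, is higher than that on path 1, 1.6 kcal/mol.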